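`C/[N+:9]([CH2-:2])=[CH:6]\[C:5](C)=O.COC(=O)OC[C:7]#[CH:3]`

Two bonds have to be made and none has to break: C6-C7 and C2-C3 are the new bonds of the reaction `C/[N+:9]([CH2-:2])=[CH:6]\[C:5](C)=O.COC(=O)OC[C:7]#[CH:3]>>COC(=O)OC[C:7]1=[CH:3][CH2:2][N:9](C)[C@@H:6]1[C:5](C)=O`. The step drawn here, read from left to right, is a 1,3-dipolar cycloaddition of an azomethine ylide to an alkyne.

On the left stand two molecules. One of them, `[CH2-:2]/[N+:9](C)=[CH:6]/[C:5](C)=O`, carries a formal positive charge on N9 and a formal negative charge on C2, a methylene end. N9 also bears a methyl group and is joined to C6, and C6 carries the acetyl group through C5. The other, `[CH:3]#[C:7]COC(=O)OC`, has its triple bond between C7 and C3: C3 is the terminal carbon with its hydrogen, and C7 bears the methylene group that leads to the carbonate.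

The product, `COC(=O)OC[C:7]1=[CH:3][CH2:2][N:9](C)[C@@H:6]1[C:5](C)=O`, holds a five-membered ring. The ring atoms N9, C2 and C6 come from one partner, and C7 and C3 from the other. C2 and C6 are the two carbons flanking N9, so the ring closes through N9 on one side and through C7 and C3 on the other. In that ring C7 and C3 are joined by a double bond, the C6-N9 double bond has become a single bond, and the formal charges are gone. C6 has become a stereocentre, still carrying the acetyl group.

Energies and bond orders come in from here on. Unless the sentence names something else, read every energy as electronic energy at B3LYP-D3(BJ)/def2-SVP in the gas phase and every barrier as measured from the complex of the two partners. By bond order is meant the Wiberg bond order in the IAO basis. Look at the atom pairs C6-C7 and C2-C3 in the calculation: the point at 2% of the stretch of the path in which the bonds change has an electronic energy at B3LYP-D3(BJ)/def2-SVP in the gas phase of 2.9 kcal/mol above the complex of the two partners, with 2.94 Å for C6-C7 (bond order 0.05), 2.68 Å for C2-C3 (0.07).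

Where on this path does the transition state lie? The transition state is reached at 28% of the stretch of the path in which the bonds change. The climb to it comes out as a 6.2 kcal/mol barrier at B3LYP-D3(BJ)/def2-SVP in the gas phase, in electronic energy, above the complex of the two partners. Beside that stands a 7.8 kcal/mol barrier at ωB97M-V/def2-TZVP//B3LYP-D3(BJ)/def2-SVP in the gas phase, in electronic energy, above the complex of the two partners.

Is that point early or late? Early or late is judged here by the bond orders: on average the two forming bonds have come 22% of their way at the transition state (early under 40%, late over 60%), which makes it early; the place on the way, in per cent of the stretch, is a second measure.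

Each of the two new bonds joins a carbon of one partner to a carbon of the other. Do C2-C3 and C6-C7 change together, or one after the other? Along the path C2-C3 changes before C6-C7. In numbers, C2-C3 is half changed at 40% of the stretch of the path in which the bonds change, and C6-C7 is half changed at 60% of that stretch. Along the path the bonds change in one stage.

Turn once more to C6-C7 and C2-C3: the point at 98% of the stretch of the path in which the bonds change has an electronic energy at B3LYP-D3(BJ)/def2-SVP in the gas phase of 45.5 kcal/mol below the complex of the two partners, with 1.67 Å for C6-C7 (bond order 0.90), 1.53 Å for C2-C3 (0.99).

The path goes on beyond the point at 98% of that stretch: the energy there is still 17.1 kcal/mol above the minimum at the product end of the path. The step as a whole has a -62.6 kcal/mol reaction energy at B3LYP-D3(BJ)/def2-SVP in the gas phase, in electronic energy, between the minima at the two ends of the path.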